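Question: for the rearrangement of `[CH2:4]=[CH:7][CH2:3][S:5][C:8](=[CH2:1])c1cccnc1` to `C=CCCC(=S)c1cccnc1`, which bonds change, and what barrier does each of the available levels of theory give for the same saddle point?

Answer. C1-C4 forms and S5-C3 breaks. The labels are read from `c1cncc([C:8]([S:5][CH2:3][CH:7]=[CH2:4])=[CH2:1])c1>>c1cncc([C:8](=[S:5])[CH2:1][CH2:4][CH:7]=[CH2:3])c1`. In the reactant, S5 links the allyl carbon C3 to the vinyl carbon C8, which also carries the pyridine ring and the terminal methylene C1. The allyl chain runs from C3 through C7 to the terminal methylene C4. In the same step C8-S5 rises to a double bond and C3-C7 rises to a double bond, while C1-C8 drops to a single bond and C7-C4 drops to a single bond. The product is a thioketone whose chain runs from C8 through C1 and C4 to the new terminal alkene at C7 and C3. At the saddle point the reacting atoms C1, C8, S5, C3, C7 and C4 form a ring of six atoms in a chair shape. The saddle point and the minima on both sides were optimised at B3LYP-D3(BJ)/def2-SVP in the gas phase; every other level is a single point on those geometries.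

How high is the barrier at each level, and how does the reaction energy come out at each? One convention applies throughout: unless something else is named, an energy here is an electronic energy at B3LYP-D3(BJ)/def2-SVP in the gas phase, and a barrier is counted from the reactant at its lowest located minimum.

For the barriers, on the geometries optimised at B3LYP-D3(BJ)/def2-SVP, the saddle point's and those of the minima on both sides, the barrier in electronic energy above the reactant at its lowest located minimum in the gas phase comes to 19.0 kcal/mol at B3LYP-D3(BJ)/def2-SVP, 19.3 kcal/mol at B3LYP/6-31G(d), 19.9 kcal/mol at B3LYP/def2-SVP, 19.4 kcal/mol at PBE0-D3(BJ)/def2-SVP and 24.3 kcal/mol at ωB97X-D/def2-SVP.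

Next the reaction energies. The geometry's own level yields a reaction energy in electronic energy between the separate, relaxed molecules of the two sides at B3LYP-D3(BJ)/def2-SVP in the gas phase that comes to -4.9 kcal/mol. The second level has a reaction energy in electronic energy between the separate, relaxed molecules of the two sides at B3LYP/6-31G(d)//B3LYP-D3(BJ)/def2-SVP in the gas phase that comes to -6.6 kcal/mol. The third has a reaction energy in electronic energy between the separate, relaxed molecules of the two sides at B3LYP/def2-SVP//B3LYP-D3(BJ)/def2-SVP in the gas phase that comes to -6.1 kcal/mol. The fourth brings a reaction energy in electronic energy between the separate, relaxed molecules of the two sides at PBE0-D3(BJ)/def2-SVP//B3LYP-D3(BJ)/def2-SVP in the gas phase that comes to -5.5 kcal/mol. The fifth brings a reaction energy in electronic energy between the separate, relaxed molecules of the two sides at ωB97X-D/def2-SVP//B3LYP-D3(BJ)/def2-SVP in the gas phase that comes to -5.9 kcal/mol.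

Now the shifts of the barrier, in the same order of levels. Set against B3LYP-D3(BJ)/def2-SVP, B3LYP/6-31G(d)//B3LYP-D3(BJ)/def2-SVP moves the barrier, counted from the reactant at its lowest located minimum, by 0.3 kcal/mol, which counts as about the same, both in electronic energy in the gas phase. Set against B3LYP-D3(BJ)/def2-SVP, B3LYP/def2-SVP//B3LYP-D3(BJ)/def2-SVP moves the barrier, counted from the reactant at its lowest located minimum, by 1.0 kcal/mol, which counts as about the same, both in electronic energy in the gas phase. Set against B3LYP-D3(BJ)/def2-SVP, PBE0-D3(BJ)/def2-SVP//B3LYP-D3(BJ)/def2-SVP moves the barrier, counted from the reactant at its lowest located minimum, by 0.4 kcal/mol, which counts as about the same, both in electronic energy in the gas phase. Set against B3LYP-D3(BJ)/def2-SVP, ωB97X-D/def2-SVP//B3LYP-D3(BJ)/def2-SVP raises the barrier, counted from the reactant at its lowest located minimum, by 5.3 kcal/mol, both in electronic energy in the gas phase.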